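`[F:2][C:4][Cl:3].C[SiH:6](C)c1cccc(Cl)c1`

Three bonds have to change in this step: C4-Si6 and C4-H6 have to be made, and Si6-H6 has to be broken. Here is the step as drawn, and I want you to read it slowly: `[F:2][C:4][Cl:3].C[SiH:6](C)c1cccc(Cl)c1>>C[Si:6](C)(c1cccc(Cl)c1)[C@@H:4]([F:2])[Cl:3]`. What do you have on the left? You have `[F:2][C:4][Cl:3]`, in which C4 carries F2 and Cl3 and nothing else. Its partner is `C[SiH:6](C)c1cccc(Cl)c1`, in which Si6 carries two methyl groups, a benzene ring with a chlorine on it, and H6. And on the right? You have `C[Si:6](C)(c1cccc(Cl)c1)[C@@H:4]([F:2])[Cl:3]`, where C4 holds four atoms: F2, Cl3, the former H6 and Si6. Count the bonds with me. C4 has two on the left and four on the right, while Si6 has four on both sides. H6 has moved from Si6 to C4, and Si6 has taken C4 as its new neighbour. So the carbon atom C4 is the meeting point of both new bonds. Notice also that F2 and Cl3 stay on C4 from left to right in the drawing. The chlorine on the ring is not among the named atoms, so you can leave it aside as you follow the labels.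

As drawn, from left to right, this step is an insertion of a singlet carbene into the Si-H bond of a hydrosilane.

You will want two conventions in hand for all that comes. Here the level is B3LYP-D3(BJ)/def2-SVP in the gas phase, energies are told in electronic energy and a barrier is measured from the complex of the two partners, save where something else is named. The bond orders are of Wiberg's kind, in the IAO basis.

Now walk along the path with me. The path runs in one stage. Keep your eye on C4, Si6 and H6 here: the point at 24% of the stretch of the path in which the bonds change has an electronic energy at B3LYP-D3(BJ)/def2-SVP in the gas phase of 3.9 kcal/mol above the complex of the two partners, with 2.76 Å for C4-Si6 (bond order 0.11), 2.13 Å for C4-H6 (0.09), 1.50 Å for Si6-H6 (0.81).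

Where does the transition state lie? The transition state comes at 63% of the stretch of the path in which the bonds change. How far have C4-Si6, C4-H6 and Si6-H6 come there? Early or late is judged here by the bond orders: on average the three forming and breaking bonds have come 36% of their way at the transition state (early under 40%, late over 60%), which makes it early; the place on the way, in per cent of the stretch, is a second measure. How high does the climb go? The calculation gives a barrier that comes to 6.9 kcal/mol above the complex of the two partners, in electronic energy at B3LYP-D3(BJ)/def2-SVP in the gas phase. Right beside it stands a barrier that comes to 7.8 kcal/mol above the complex of the two partners, in electronic energy at ωB97M-V/def2-TZVP//B3LYP-D3(BJ)/def2-SVP in the gas phase.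

Now read C4-Si6, C4-H6 and Si6-H6 at that very point: the point at 63% of the stretch of the path in which the bonds change has an electronic energy at B3LYP-D3(BJ)/def2-SVP in the gas phase of 6.9 kcal/mol above the complex of the two partners, with 2.29 Å for C4-Si6 (bond order 0.34), 1.75 Å for C4-H6 (0.32), 1.56 Å for Si6-H6 (0.60). The point at 63% of that stretch is not the path's end: its energy stands 76.6 kcal/mol above the minimum at the product end of the path. Then comes a -69.7 kcal/mol reaction energy between the minima at the two ends of the path, in electronic energy at B3LYP-D3(BJ)/def2-SVP in the gas phase.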